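Bonds to make in `O=C[C:4]([CH:9]=[C:6]=[O:2])=[O:7].C1C[C:8](=[O:3])C1>>O=C[C:4]1=[CH:9][C:6](=[O:2])[O:3][C:8]2(CCC2)[O:7]1`: O7-C8 and C6-O3. The two molecules coming in are the ketene `O=C=CC(=O)C=O` and the cyclobutanone `O=C1CCC1`, and they leave as one molecule, `O=CC1=CC(=O)OC2(CCC2)O1`.

The step drawn here, read from left to right, is a [4+2] cycloaddition of an alpha-oxoketene with a carbonyl compound to a 1,3-dioxin-4-one.

Ketene partner, atom by atom. C6 is the ketene carbon: double to O2, double to C9, and that is all it carries. C9 bears one hydrogen and links C6 to C4. C4 is a ketone carbon with O7 double-bonded to it, and it also bears a formyl group, so an aldehyde sits right next to the reacting atoms. That formyl group is untouched in the drawing and is still on C4 in the product. Reading along the chain gives O7, C4, C9, C6, with the new bonds going on at its two ends.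

Cyclobutanone partner: C8 is the carbonyl carbon, double to O3, and its other two bonds go to methylene carbons of the four-membered ring. It has no further substituent.

Now the bookkeeping. O7 bonds to C8, and O3 bonds to C6. The drawing marks no bond as broken outright, and the rest of the change is a shift of double bonds. C8-O3 drops to a single bond. O7-C4 drops to a single bond. C9-C6 drops to a single bond. C4-C9 rises to a double bond. O2 stays on C6 as a carbonyl oxygen, and C6 now also holds O3 and C9.

The new ring in the product has six members. Going round it: C4, C9, C6, O3, C8, O7, and back to C4. The four-membered ring survives intact, and C8 belongs to both rings. C4 and C9 are the two alkene carbons of the new ring, C4 with the formyl group and C9 with its hydrogen. C8 ends up with O3, O7 and the two methylene carbons around it.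

A bond's progress is the share made of its change in Wiberg bond order from end to end of the path; the energies, electronic, in the gas phase, at B3LYP-D3(BJ)/def2-SVP, count from the complex of the two partners. 5.4 kcal/mol is the barrier, -19.9 kcal/mol the reaction energy. The saddle point in numbers: O7-C8 2.22 Å (bond order 0.16) and C6-O3 1.85 Å (bond order 0.38). 27%: so far, on the mean, the two forming bonds have come at the saddle point; over 179 steps of the class, computed alike, the median is 23%, and the middle eight tenths run from 17% to 31%: this step lies inside that span. Up to a reaction energy of -23.6 kcal/mol, their median, these steps make up the more downhill half, with saddle points at a median of 21%; the other half at 26%: in this class the bonds have come less far at the saddle points of the more downhill steps; this step is of the less downhill half. Taken class by class, 167 classes computed alike: the classes' saddle points lie at a median of 26% in the third with the most downhill median reaction energies (-107.9 kcal/mol to -35.0 kcal/mol), 39% in the middle third, 51% in the third at the uphill end (-7.8 kcal/mol to +38.4 kcal/mol); this step's class, at -23.6 kcal/mol, belongs to the middle third; for related steps textbooks know this direction, the more downhill the earlier the saddle point, as the Hammond postulate. A next step of this step's class has 8 points to allow for around the class's median: eight of ten or more of its steps keep within that; less far the more downhill that next step is.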